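`N#[C:10][C:7](=[O:14])[CH2:4][C:13]#[CH:9]>>N#[C:10][CH:9]=[C:13]=[CH2:4].[O+:14]#[C-:7]` is the first reaction, and `C[C@H:8]([C:6]#[CH:12])[O:11][CH:16]=O>>C[CH:8]=[C:6]=[CH2:12].O=[C:16]=[O:11]` is the second reaction. Each is drawn with labels on the atoms at its changing bonds, and each takes a terminal alkyne to an allene.

The first reaction starts from `[CH:9]#[C:13][CH2:4][C:7](=[O:14])[C:10]#N`, a ketone. Its carbonyl carbon C7 is double-bonded to O14 and carries two groups: a cyano group, attached through C10, and a methylene group, C4, which joins it to the alkyne carbons C13 and C9. The hydrogens of this ketone sit on C4 and on the alkyne end, C9.

Three of the changes are bonds made or lost. C7-C10 breaks and C7-C4 breaks, which frees C7 from both its carbon neighbours. C9-C10 forms, and the cyano group now stands on the alkyne end. Along the chain, C13-C9 drops from a triple to a double bond and C4-C13 rises to a double bond. The triple bond of the cyano group stands on both sides of the arrow. C7 departs with O14, and C7-O14 rises from a double to a triple bond. What was absent at the start is the cyano-bearing allene `C=C=CC#N` and `[C-]#[O+]`, carbon monoxide.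

The calculation takes the ketone to the allene and carbon monoxide over a saddle point. Of the six named atoms, five form a ring at the transition state, and a bond that changes lies outside it. Each barrier is counted from the minimum at the reactant end of the path; all stand at ωB97M-V/def2-TZVP on geometries from B3LYP-D3(BJ)/def2-SVP in the gas phase. A frequency calculation at B3LYP-D3(BJ)/def2-SVP gives the zero-point and thermal terms; the temperature is 298.15 K. From electronic energy to free energy, the first reaction's barrier in kcal/mol reads 48.5 (electronic energy), 46.9 (zero-point energy added), 46.4 (enthalpy), 48.0 (free energy, harmonic, 1 atm), 47.6 (free energy, low modes after Grimme, 1 M).

The second reaction starts from `[CH:12]#[C:6][C@@H:8](C)[O:11][CH:16]=O`, a formate ester. Its carbon C8 carries a methyl group, a hydrogen, the alkyne carbon C6 and the ester oxygen O11. O11 is joined to C16, the formyl carbon, which also bears a carbonyl oxygen and H16. C12 is the alkyne end. Hydrogens sit on the methyl group, on C8, on C12, and on C16, where H16 stands.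

C16-H16 breaks and C12-H16 forms, which carries H16 across to the alkyne end. C8-O11 breaks as well. O11-C16 rises to a double bond, C8-C6 rises to a double bond, and C6-C12 drops from a triple to a double bond. The methyl group stays on C8, and C8 goes from a saturated carbon to one end of the allene. The drawing ends with the allene `C=C=CC` and with `O=C=O`, carbon dioxide. In the calculation the reacting atoms form a ring of six atoms at the transition state. The second reaction's barrier in kcal/mol: electronic energy 47.5; with zero-point energy 44.2; enthalpy 43.8; free energy (harmonic, 1 atm) 45.2; free energy (low modes after Grimme, 1 M) 44.9. A move of the standard state from 1 atm to 1 M changes neither free-energy barrier: one species goes in and one saddle point comes out in each reaction. What is left of the last step once the standard state is set aside, -0.4 in the first reaction and -0.3 kcal/mol in the second, is the low modes' treatment after Grimme.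

Both drawings begin with a terminal alkyne beside a saturated carbon, and both end with an allene built from those three carbons. In each reaction one bond forms and two break. In each, what arrives at the alkyne end comes from a carbonyl carbon: a cyano group in the first reaction, a hydrogen in the second reaction. The bond lost at the saturated carbon is a carbon-carbon bond in the first reaction and a carbon-oxygen bond in the second reaction. The carbonyl carbon departs with one oxygen in the first reaction and with two in the second reaction. Nitrogen stands in the first reaction's drawing alone, and a methyl group in the second reaction's alone. Across the two drawings, in the second reaction a hydrogen is among the atoms whose bonds form or break, in the first reaction none is; both start from one molecule and end as more than one; the two are paired because their electronic barriers lie within 5.0 kcal/mol, their heavy atoms within three, they share no molecule and are not of one class.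

The two barriers, within 1.0 kcal/mol of each other in electronic energy, lie 2.7 kcal/mol apart in free energy (low modes after Grimme, 1 M), the first reaction's the higher. Zero-point energy changes the first reaction's barrier less the second's by +1.7, the step to enthalpy by -0.1, the step to free energy by +0.2 and the last step by -0.1 kcal/mol: +1.7 kcal/mol in all, from +1.0 kcal/mol in electronic energy to +2.7 kcal/mol in free energy (low modes after Grimme, 1 M); a plus raises the first reaction's barrier against the second's. Of the four steps zero-point energy moves the gap most; that step leads in 81 of every 100 pairs of this kind (a hydrogen at the changing bonds in one reaction alone; both from one molecule to more than one) chosen as this one is, computed alike, in which one step leads at all. Zero-point energy shifts the second reaction's barrier by -3.3 and the first reaction's by -1.6 kcal/mol; the lower of the two steps is the second reaction's.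

C16-H16 breaks in the second reaction, and in the drawing it sits on the formyl carbon of the ester group. As drawn, the first reaction starts with three bonds to hydrogen, the second with six. The first reaction has three modes above 2,500 cm-1 in the reactant and three at the saddle point; the second has six and five; in both the first count equals the number of bonds to hydrogen atoms; the second reaction has one such mode fewer at its saddle point and one bond to hydrogen that breaks, C16-H16; the first reaction has none fewer and none that breaks. The first reaction's zero-point step has -0.1 from the modes above 2,500 cm-1 and -1.5 kcal/mol from all other modes together, the second's -4.2 and +0.9 kcal/mol: the part of the modes above 2,500 cm-1 is the lower in the second reaction. In this pair, as in 82 of 100 of its kind, the lower zero-point step is that of the reaction with a hydrogen among the atoms whose bonds form or break; here every pair of the kind is counted, whichever step leads, and only the two zero-point steps are compared. Stretches of bonds to hydrogen make up the modes above 2,500 cm-1; the second reaction's saddle point has one such stretch fewer than the reactant, that of the bond to hydrogen that breaks, and that stretch's zero-point energy comes off the barrier; all other modes together close again 2.4 kcal/mol of the gap of 4.1 kcal/mol that the modes above 2,500 cm-1 put between the two zero-point steps.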